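Exam question: what happens along the path when the azide and the alkyne of the reaction below combine, where does the transition state lie, and how high is the barrier?

Read from the drawing `Fc1ccc([N:6]=[N+:9]=[N-:7])cc1.CS[C:8]#[C:1]C>>CS[c:8]1[n:7][n:9][n:6](-c2ccc(F)cc2)[c:1]1C`, the groups on and next to the reacting atoms are these. The azide chain runs N6, N9, N7, with a formal positive charge on N9 and a formal negative charge on N7. N6 carries a para-fluorophenyl group, and N7 is the terminal atom of the chain, with no substituent. In the alkyne, C8 and C1 are joined by a triple bond. C8 carries a methylthio group through its sulfur atom, and C1 carries a methyl group.

Two bonds form, N6-C1 and N7-C8. The drawn product holds a ring of five atoms, three nitrogens and two carbons. The fluorophenyl group, the methyl group and the methylthio group stand on three neighbouring atoms of that ring. Within the ring, N9 sits between N6 and N7, and C1 is bonded to C8.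

The step drawn here, read from left to right, is a 1,3-dipolar cycloaddition of an azide to an alkyne.

Energies and bond orders come next. Throughout, energies are given in electronic energy at B3LYP-D3(BJ)/def2-SVP in the gas phase, unless something else is named, and a barrier is counted from the complex of the two partners. Also, the bond orders are of Wiberg's kind, in the IAO basis and the charges are IAO charges.

The atoms to watch along the path are N6 and C1 on the one hand, N7 and C8 on the other. In the calculation, 4% into the stretch of the path in which the bonds change, the electronic energy at B3LYP-D3(BJ)/def2-SVP in the gas phase stands at 17.2 kcal/mol above the complex of the two partners; N6-C1 is 2.48 Å long (bond order 0.08), N7-C8 is 2.48 Å long (0.08).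

Where does the transition state lie? The transition state lies at 29% of the stretch of the path in which the bonds change.

And how high does it stand? The calculation gives a barrier in electronic energy above the complex of the two partners at B3LYP-D3(BJ)/def2-SVP in the gas phase that comes to 22.4 kcal/mol. Beside it stands a barrier in electronic energy above the complex of the two partners at ωB97M-V/def2-TZVP//B3LYP-D3(BJ)/def2-SVP in the gas phase that comes to 25.9 kcal/mol.

How far have the bond changes come at that point? Judged by how far the bond changes have come at the transition state, 22% on average (under 40% early, over 60% late), the transition state is early; the per cent of the stretch says where it lies on the way, which is another measure. Along the path the bonds change in one stage.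

Look now at N6-C1 and N7-C8 once more, the two bonds drawn as new in the ring. In the computed path, 100% into the stretch of the path in which the bonds change, the electronic energy at B3LYP-D3(BJ)/def2-SVP in the gas phase stands at 40.0 kcal/mol below the complex of the two partners; N6-C1 is 1.45 Å long (bond order 1.14), N7-C8 is 1.38 Å long (1.26).

At 100% of that stretch the path is not yet at its end: the energy there lies 21.5 kcal/mol above the minimum at the product end of the path. The step comes with a reaction energy in electronic energy between the minima at the two ends of the path at B3LYP-D3(BJ)/def2-SVP in the gas phase that comes to -61.5 kcal/mol.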